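The forecaster thought of a cheletropic extrusion of sulfur dioxide as soon as it saw this ring. Let us put the reactant on the board, `COC(=O)O[C:6]1=[C:3](C)[CH2:5][S:7](=O)(=O)[CH2:2]1`, and read it slowly. We have a five-membered ring with one sulfur atom in it, and that sulfur carries two oxygens. In our labels, S7 stands between two methylene carbons, C2 and C5. The ring double bond joins C6 and C3. C3 carries the methyl group and is bonded to C5. C6 carries the oxygen of the carbonate group and is bonded to C2.

Now we write the other side of the arrow. C5-S7 breaks and C2-S7 breaks, sulfur dioxide leaves, and the carbon skeleton stays behind as the diene `[CH2:5]=[C:3](C)[C:6](=[CH2:2])OC(=O)OC`. On paper, C5-C3 rises to a double bond, C6-C2 rises to a double bond, and C3-C6 drops to a single bond.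

What did someone with only these drawings make of the step? The forecaster reasoned that the two carbon-sulfur bonds would break in one concerted, pericyclic event. It reasoned that the barrier would be set mainly by the cost of stretching those two bonds before the conjugation of the new diene would pay it back. Charge separation was thought to offer only slight help. The forecaster took the unsubstituted parent ring as its point of comparison. It expected the methyl group and the carbonate oxygen to stabilise the developing diene mildly and to bring the barrier a little under that of the parent.

The forecaster then turned to the geometry of the saddle point. It expected both carbon-sulfur bonds to be stretched substantially beyond a normal single bond. It reasoned that the oxygen on C6 would push electron density toward C2 during the growth of the C6-C2 double bond. It expected C2-S7 to be the longer of the two and C5-S7 the shorter. The forecaster judged that breaking bonds and new double bonds would stand at a like stage, and it concluded that the transition state would be central.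

We leave the drawings here and turn to the calculation, taking the path as a whole. The saddle point has a single imaginary frequency of 294i cm-1, and the path has a single stage.

How high is the pass? We need our convention on the board for that: barriers are counted from the reactant at its lowest located minimum; unless something else is named they are given in electronic energy, in the gas phase, at B3LYP-D3(BJ)/def2-SVP. For the climb from the ring to the saddle point, the calculation yields a barrier in electronic energy above the reactant at its lowest located minimum at B3LYP-D3(BJ)/def2-SVP in the gas phase that comes to 21.3 kcal/mol. The blind forecast of 31.0 kcal/mol for the barrier in electronic energy above the reactant at its lowest located minimum at B3LYP-D3(BJ)/def2-SVP in the gas phase lies 9.7 kcal/mol over the calculated value. For the step as a whole, from the ring to the two molecules on the right of the arrow, we write down a reaction energy in electronic energy between the separate, relaxed molecules of the two sides at B3LYP-D3(BJ)/def2-SVP in the gas phase that comes to 8.6 kcal/mol.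

How far do the two carbon-sulfur bonds stretch? For the bond on the methyl side, the calculation has C5-S7 at 1.84 Å at the reactant end of the path and C5-S7 at 2.19 Å at the transition state. The forecast of 2.32 Å for C5-S7 is 0.13 Å longer than the calculated value and counts as a hit. On the side of the carbonate oxygen, the optimised geometry gives C2-S7 at 1.84 Å at the reactant end of the path and C2-S7 at 2.43 Å at the transition state. The forecast of 2.42 Å for C2-S7 is 0.01 Å shorter than the calculated value and counts as a hit.

Before we go on to the bonding, a word on our terms: charges are IAO charges and bond orders are Wiberg bond orders in the IAO basis. The two breaking bonds show a bond order of 0.41 for C5-S7 at the transition state and a bond order of 0.30 for C2-S7. Across the carbon skeleton we find a bond order of 1.32 for C5-C3, a bond order of 1.39 for C6-C2 and a bond order of 1.40 for C3-C6.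

Let us also note the charges on the three atoms of the breaking bonds. On the sulfur we go from a charge of 1.92 e on S7 at the reactant end of the path to a charge of 1.52 e on S7 at the transition state. For the methylene carbon on the methyl side, we pair a charge of -0.44 e on C5 at the reactant end of the path with a charge of -0.35 e on C5 at the transition state. For the other methylene carbon, we pair a charge of -0.46 e on C2 at the reactant end of the path with a charge of -0.33 e on C2 at the transition state.

Now the motion across the saddle point: of the stretching of the two breaking bonds in the imaginary mode, C5-S7 makes up 56%, while of the stretching of the two breaking bonds in the imaginary mode, C2-S7 makes up 44%. We put the progress of each bond beside that: C5-S7 stands at 47% of its change in bond order at the transition state, and C2-S7 stands at 61% of its change in bond order. The two breaking bonds have made 54% of their change in bond order on average. On the look of the transition state, the blind forecast that the transition state would be central holds: the saddle point is central. On the same geometries the more reliable ωB97M-V/def2-TZVP gives this step a barrier of 35.5 kcal/mol and a reaction energy of +19.0 kcal/mol.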